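`C(C(O)=O)Oc1c(c2s[n:1][c:8](-[c:7]3[cH:2]ccc[c:5]3[F:9])[c:6]2[cH:4]c1)Cl`

Two ring systems build this molecule: a benzene ring fused to an isothiazole ring, and a separate benzene ring, joined by a single bond from C8 of the isothiazole to C7 of the separate ring: `C(C(O)=O)Oc1c(c2s[n:1][c:8](-[c:7]3[cH:2]ccc[c:5]3[F:9])[c:6]2[cH:4]c1)Cl`. In the isothiazole a sulfur is bonded to N1, and N1 is bonded to C8. The fused benzene ring carries a chlorine and, beside it, an oxygen leading to an acetic acid chain. The separate ring carries F9 on C5. Start and end hold identical bonds, and nothing forms or breaks.

What happens here is a turn around the bond linking two aromatic rings, through the flat form. The axis is C8-C7, each ring turns about it as a unit, and the acid chain and chlorine ride along at the rim of the fused system. OrbMol v2 (a neural network potential) yielded both geometries and energies. Of the four atoms beside the axis, N1 is bare, C6 belongs to a fused ring, C2 bears a hydrogen and C5 bears a fluorine. These four atoms meet in pairs when both rings enter a common plane, and two pairings exist.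

Which pairing does the computed path take? How far must the axis turn from each minimum? Which atoms come nearest on each edge, and how far apart do they stay? Does the axis bond stretch, and does the angle at C7 open? How much energy does the passage cost, and does either minimum lie lower?

The shape at the three points comes first. At the transition state C6 faces C2 and N1 faces C5. The twist about C8-C7 runs from about 55° in the first minimum to 0° at the saddle point and to about 55° in the second minimum. At the saddle point the torsion angle C6-C8-C7-C5 comes to 180°. H4 sits on the ring carbon beside C6, and H2 sits on C2. On the edge where C6 faces C2, the closest contact at the saddle point is H4···H2 at 1.74 Å. Where N1 passes C5, the nearest approach is N1···F9 at 2.58 Å. C8-C7 is 1.48 Å in the first minimum, 1.49 Å in the transition state and 1.48 Å in the second minimum. The angle C8-C7-C5 stays at 122° throughout.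

The energies come next. The potential imitates ωB97M-V in def2-TZVPD. All the figures that follow share one reference point. Gas-phase electronic energy is meant, counted from the starting minimum. Passing from the first minimum to the second demands a climb of 6.3 kcal/mol to the saddle point. The barrier belongs to a single initial conformer. End minus start is 0.0 kcal/mol, too little to call one the lower. The second pairing stands apart from this path. The passage with C6 facing C5 was not computed.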